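`CC[C:8]#[N+:2][CH2-:4].c1cncc([C:9]#[CH:1])c1>>CC[C:8]1=[N:2][CH2:4][CH:1]=[C:9]1c1cccnc1`

`CC[C:8]#[N+:2][CH2-:4].c1ccc([C:9]#[CH:1])nc1>>CC[C:8]1=[N:2][CH2:4][CH:1]=[C:9]1c1ccccn1`

Read from left to right, both reactions drawn here are of one class: each is a 1,3-dipolar cycloaddition of a nitrile ylide to an alkyne.

The 3-pyridyl member and the 2-pyridyl member share one partner, the nitrile ylide `[CH2-:4][N+:2]#[C:8]CC`. In it, C8 carries an ethyl group and is triple-bonded to N2, which bears the positive formal charge, and N2 is joined to the methylene carbon C4, which bears the negative one. The other partner in each reaction is a terminal alkyne, with a hydrogen on C1 and a pyridyl group on C9. In both reactions two new bonds form, C8-C9 and C4-C1, and none breaks. C9-C1, a triple bond in the alkyne, is a double bond in the product. The one group that changes from member to member is the pyridyl group, and it sits directly on C9, an atom that gains a bond. In the 3-pyridyl member, one ring carbon stands between the ring nitrogen and the carbon bonded to C9; in the 2-pyridyl member, the ring nitrogen is directly next to that carbon. Each product is a neutral five-membered ring with one nitrogen atom and two double bonds. In it, C8 carries the ethyl group and is doubly bonded to N2, C4 is a methylene carbon, and C9 carries the pyridyl group and is doubly bonded to C1.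

One set of geometries, from B3LYP-D3(BJ)/def2-SVP, serves both levels; the kind of energy and the medium stay the same throughout: electronic energy, in the gas phase; gaps of 1.0 kcal/mol or less are left uncalled; both members' barriers are counted from the separated molecules. At M06-2X/def2-TZVP the barrier is 6.7 kcal/mol for the 3-pyridyl member and 5.0 kcal/mol for the 2-pyridyl member; the gap is 1.7 kcal/mol, and the lower barrier is the 2-pyridyl member's. The 3-pyridyl member's barrier stands at 6.3 kcal/mol and the 2-pyridyl member's at 4.6 kcal/mol at ωB97M-V/def2-TZVP; the 2-pyridyl member's is the lower by 1.7 kcal/mol. From M06-2X/def2-TZVP to ωB97M-V/def2-TZVP the 3-pyridyl member's barrier moves by -0.4 kcal/mol and the 2-pyridyl member's by -0.4 kcal/mol: taken as the 2-pyridyl member's barrier less the 3-pyridyl member's, the gap is -1.7 kcal/mol before the change and after, no move to the tenth. Across 173 counted pairs of 185 reactions in this class, the same change of level moves a barrier by 0.4 kcal/mol in the median and a pair's gap by 0.2 kcal/mol, sizes without sign; eight of ten gaps move by 0.3 kcal/mol or less; of the 101 pairs whose gap is called at M06-2X/def2-TZVP, the order is kept at ωB97M-V/def2-TZVP by 97, turned round by none and too close to call for 4; the count holds this pair too. As for a further pair of this class, the gap at M06-2X/def2-TZVP carries over to ωB97M-V/def2-TZVP as it is, within 0.3 kcal/mol in eight cases of ten; against a gap's 0.2 kcal/mol, a barrier's own median move is 0.4 kcal/mol: twice as much or more; these numbers leave aside how near either level comes to the truth. The gap of this pair moves by 0.0 kcal/mol, which lies within the 0.3 kcal/mol of eight in ten; the 2-pyridyl member has the lower barrier at M06-2X/def2-TZVP and at ωB97M-V/def2-TZVP alike: the order holds.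

How often such an estimate holds was counted on some computed cases of the class; for further cases it may hold less often.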